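Look first at what sits where in the drawing. The nitrile ylide `[CH2-:8][N+:2]#[C:3]CC` carries an ethyl group on C3, and its other end, C8, is a bare methylene. The alkene `[CH2:6]=[C:5](C)CCC` has a bare methylene at C6, while C5 carries a methyl group and a propyl chain. Drawn out, the reaction is `CC[C:3]#[N+:2][CH2-:8].CCC[C:5](C)=[CH2:6]>>CCC[C@:5]1(C)[CH2:8][N:2]=[C:3](CC)[CH2:6]1`. Two bonds form, C3-C6 and C8-C5, and the product is a five-membered ring holding one nitrogen.

The second reaction swaps one group: the propyl chain on C5 gives way to a propanoyl group, in the alkene `[CH2:6]=[C:5](C)C(=O)CC`. Everything else stays as drawn. The change sits on C5 itself, an atom that gains a bond, and the carbonyl carbon of the new group stands directly on the double bond.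

From the structures one would expect the propanoyl group to pull electron density out of the double bond. That should bring the vacant orbital of the alkene down to meet the filled orbital of the ylide. A propyl chain would do neither. The forecaster expected the propanoyl member to have the lower barrier, and it guessed a figure for the gap between the two.

Unless something else is named, barriers are counted from the separated molecules and given in electronic energy, in the gas phase, at ωB97M-V/def2-TZVP//B3LYP-D3(BJ)/def2-SVP. The blind forecast that the propanoyl member would have the lower barrier holds: the barrier in electronic energy above the separated molecules at ωB97M-V/def2-TZVP//B3LYP-D3(BJ)/def2-SVP in the gas phase for the propanoyl member, 0.8 kcal/mol, is lower than that for the propyl member, 9.5 kcal/mol. On the size of the difference, the blind forecast of 5.0 kcal/mol for the gap by which the propanoyl member would lie below the other, both barriers taken in electronic energy above the separated molecules at ωB97M-V/def2-TZVP//B3LYP-D3(BJ)/def2-SVP in the gas phase, came out 3.7 kcal/mol too small.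

Set one against the other, the barrier in electronic energy above the separated molecules at ωB97M-V/def2-TZVP//B3LYP-D3(BJ)/def2-SVP in the gas phase of the propyl member lies 8.7 kcal/mol above that of the propanoyl member. A second pair of barriers goes beside these. The barrier in electronic energy above the separated molecules at B3LYP-D3(BJ)/def2-SVP in the gas phase for the propanoyl member, -2.9 kcal/mol, is lower than that for the propyl member, 6.5 kcal/mol. Where does each reaction end? The reaction energy in electronic energy between the separate, relaxed molecules of the two sides at ωB97M-V/def2-TZVP//B3LYP-D3(BJ)/def2-SVP in the gas phase for the propanoyl member, -75.8 kcal/mol, is higher than that for the propyl member, -76.9 kcal/mol.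

Now to the transition states themselves. Charges are IAO charges and bond orders are Wiberg bond orders in the IAO basis, at B3LYP-D3(BJ)/def2-SVP. The transition state is early in both members. The change sits on C5, and C8-C5 is the new bond at that carbon; C3-C6 is the new bond at the methylene end. Take the propyl member: C3-C6 and C8-C5 are about equally far along at the transition state of the propyl member. How evenly do the two bonds change in each member? The synchronicity at the transition state of the propanoyl member, 0.73, is smaller than that at the transition state of the propyl member, 0.97. Two further readings concern the forming bonds as a pair and the carbon C3. The two members are about the same in the mean share of their change in bond order that the two forming bonds have made and the charge on C3, all at the transition state.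

Then the charges, atom by atom. At C5, which carries the group that was changed, the charge on C5 at the transition state of the propyl member, -0.01 e, is more positive than that at the transition state of the propanoyl member, -0.06 e. On C8, the atom that bonds to C5, the propyl member shows -0.26 e on C8 at the transition state of the propyl member, and the propanoyl member shows -0.24 e on C8 at the transition state of the propanoyl member. At the methylene end of the alkene, the charge on C6 at the transition state of the propanoyl member, -0.27 e, is more positive than that at the transition state of the propyl member, -0.31 e.

Does the charge on C6 at the transition state go along with the barrier here?

In this pair the lower barrier in electronic energy above the separated molecules at ωB97M-V/def2-TZVP//B3LYP-D3(BJ)/def2-SVP in the gas phase goes with the less negative charge on C6 at the transition state.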